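In `C[CH:7]=[O:8].C=[C:6]=[N:1]C>>C=[C:6]1[O:8][CH:7](C)[N:1]1C`, the carbonyl carbon C7 of acetaldehyde bears a methyl group and a hydrogen, and O8 is its carbonyl oxygen; in the ketenimine partner, N1 bears a methyl group and is double-bonded to C6, which is double-bonded in turn to a methylene end. The steps classed with this one are steps that start from two molecules, taken from a public data set and computed anew; they share one pattern of bonds with it: a carbon-nitrogen bond forms, a carbon-oxygen bond forms, a carbon-nitrogen double bond becomes a single bond and a carbon-oxygen double bond becomes a single bond. In the steps of one class the same bonds change and the same ones share an atom; the members have at most 9 non-hydrogen atoms. Both molecules are open-chained and neutral, with no formal charge on any atom. Each brings one double bond to the reaction: C7-O8 from the aldehyde and N1-C6 from the ketenimine. The nitrogen of the ketenimine bonds to the aldehyde carbon as N1-C7 forms, and the aldehyde oxygen bonds to the ketenimine carbon as C6-O8 forms. In the same step, C7-O8 drops to a single bond and N1-C6 drops to a single bond. At the saddle point, the reacting atoms form a ring of four atoms. The product contains a new four-membered ring with one oxygen and one nitrogen. In it, C6 bears the methylene end as an exocyclic double bond, and C7 carries four different groups: a methyl group, a hydrogen, O8 and N1. Gas phase, electronic energies, barriers from the separated molecules; the geometries come from B3LYP-D3(BJ)/def2-SVP. From M06-2X/def2-TZVP to ωB97M-V/def2-TZVP this step's barrier goes from 35.9 kcal/mol to 34.8 kcal/mol: by -1.1 kcal/mol. Eight of ten of the 88 steps of its class computed alike show a move between -2.3 kcal/mol and -0.9 kcal/mol, with a median of -1.5 kcal/mol: this step lies inside that span. A next step of this class computed alike: its barrier at M06-2X/def2-TZVP plus the class's median, give or take 0.8 kcal/mol, is what to expect at ωB97M-V/def2-TZVP: it held in eight of ten or more of these steps. With nothing added this step's barrier at M06-2X/def2-TZVP lies 1.1 kcal/mol from the one at ωB97M-V/def2-TZVP; the class's median brings it to 34.4 kcal/mol, which is 0.4 kcal/mol off: within the allowance. This step is one of the 88 steps counted.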